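What happens to the bonds in `C[C:1](=[CH2:8])[CH:9]=[O:7].C1C[CH:3]=[CH:5]1>>C[C:1]1=[CH:9][O:7][C@H:3]2CC[C@H:5]2[CH2:8]1`, and how far apart do the barriers from two kinds of calculation lie for this step?

Two bonds have to be made here, C8-C5 and O7-C3. As drawn, from left to right, this step is a hetero-Diels-Alder reaction of a heterodiene with an alkene. The heterodiene is `C[C:1](=[CH2:8])[CH:9]=[O:7]`, a chain of four atoms: C8, C1, C9 and O7. C8 is a methylene end, joined by a double bond to C1. C1 carries a methyl group and is joined by a single bond to C9. C9 is the carbon of an aldehyde group: it bears one hydrogen and a double bond to O7. The alkene is `C1C[CH:3]=[CH:5]1`, a four-membered ring with one double bond, between C3 and C5. Each of these two carbons bears one hydrogen, and the other two ring atoms are methylene groups.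

No bond has to break outright, and four bonds change their order. C8-C1 drops to a single bond. C9-O7 drops to a single bond. C5-C3 drops to a single bond. C1-C9 rises to a double bond. At the saddle point the reacting atoms form a ring of six atoms, and its shape is endo.

The product is `C[C:1]1=[CH:9][O:7][C@H:3]2CC[C@H:5]2[CH2:8]1`. Its new ring has six members, holds the oxygen O7, and shares C5-C3 with the four-membered ring of the alkene. C3 now bears O7, C5 now bears C8, and the methyl group stays on C1, which now has its double bond to C9.

Electronic energies in the gas phase, barriers from the separated molecules; both levels on geometries from B3LYP-D3(BJ)/def2-SVP. The barrier of this step: 23.2 kcal/mol at M06-2X/def2-TZVP; 23.5 kcal/mol at ωB97M-V/def2-TZVP; the move, +0.3 kcal/mol. Eight of ten of the 153 steps of its class computed alike show a move between 0.0 kcal/mol and +0.8 kcal/mol, with a median of +0.4 kcal/mol: this step lies inside that span. Between M06-2X/def2-TZVP and ωB97M-V/def2-TZVP the class's median move is small, +0.4 kcal/mol: on a next step of this class computed alike it is the allowance that counts: 0.4 kcal/mol around the barrier at M06-2X/def2-TZVP with the median added, as in eight of ten or more of these steps. For this step too the sum came within the allowance: 23.6 kcal/mol, 0.1 kcal/mol from its barrier at ωB97M-V/def2-TZVP.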